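The reaction as drawn, `C[c:5]1[n:3][n:7](-c2c(F)c(F)c(F)c(F)c2F)[c:2](=O)[o:8]1>>C[C:5]#[N+:3][N-:7]c1c(F)c(F)c(F)c(F)c1F.O=[C:2]=[O:8]`, starts from one molecule with a methyl group on C5 and a pentafluorophenyl group on N7, the latter joined through a ring carbon of the aryl group. All five remaining carbons of that aryl ring carry fluorine. C2, the neighbour of N7, carries a carbonyl oxygen outside the ring, and N3 and O8 carry no substituent. The reactant's central ring has five atoms: two carbons, two nitrogens and one oxygen. Its sequence runs C5, N3, N7, C2, O8 and closes back on C5, which places N3 between the methyl-bearing carbon and the aryl-bearing nitrogen, and O8 between the two ring carbons.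

Two bonds of the ring break: C5-O8 breaks and N7-C2 breaks, and the molecule comes apart into two fragments, with no bond forming between atoms that were apart. One fragment is carbon dioxide, made of C2, O8 and the carbonyl oxygen; in it C2-O8 rises to a double bond. The other is an open chain: C5 has lost its ring oxygen and is joined to N3 by a triple bond, N3 bears a formal positive charge, and N7, now with two neighbours, bears a formal negative charge.

The numbers of 33 reactions of our own computing, each, as drawn, a loss of carbon dioxide from a 1,3,4-oxadiazol-2(3H)-one to a nitrile imine, stand together on a card (a summary in numbers, counted over reactions of one class) of this reaction's class; all of them start from a 1,3,4-oxadiazol-2(3H)-one with a methyl, phenyl or pentafluorophenyl group at position 5 and a carbon-bound group on the nitrogen at position 3. The setting: electronic energy, ωB97M-V/def2-TZVP//B3LYP-D3(BJ)/def2-SVP, the gas phase; a barrier is measured from the minimum at the reactant end of the path. The card's barriers: median 59.2 kcal/mol; eight in ten from 57.3 kcal/mol to 60.1 kcal/mol. The card checks itself: one member is left out and estimated by the median of the rest, and so each in turn; the mean miss is 0.9 kcal/mol, and 88% of the members are met within two kcal/mol. Made without this reaction, the estimate is 59.2 kcal/mol. Computed, this reaction's barrier comes to 56.4 kcal/mol. The range of eight in ten of the card's barriers has this one under its lower end. At 2.8 kcal/mol too high, the estimate's miss is larger than the card's mean error of 0.9 kcal/mol. At the saddle point, eight of ten of the card's reactions show C5-O8 at 2.27 Å to 2.46 Å; estimate 2.30 Å, calculation 2.28 Å; eight of ten of the card's reactions show N7-C2 at 1.66 Å to 1.78 Å; estimate 1.76 Å, calculation 1.76 Å.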